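`CC[C:5](=[CH2:7])[N-:8][N+:2]#[C:1]C`

Reading the drawing first: an ethyl group sits on C5, a methyl group sits on C1, and C7 is a methylene end carrying two hydrogens, all as in `CC[C:5](=[CH2:7])[N-:8][N+:2]#[C:1]C>>CC[C:5]1=[N:8][N:2]=[C:1](C)[CH2:7]1`. The step drawn here, read from left to right, is a 1,5-electrocyclisation of an N-vinyl nitrile imine.

The reactant is an open chain of five heavy atoms in a row, C7, C5, N8, N2, C1, with the two alkyl groups attached at C5 and C1. C7 is joined to C5 by a double bond. C5 is joined to N8 by a single bond, and N8 carries the formal negative charge. N8 is joined to N2 by a single bond, and N2 carries the formal positive charge. N2 is joined to C1 by a triple bond. The molecule is neutral overall, with its two formal charges on neighbouring nitrogens. The ends of the chain are C7 and C1, so a bond between them closes a ring.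

C1-C7 forms, the one new bond of the step. C5-C7 drops to a single bond. N8-C5 rises to a double bond. C1-N2 is drawn triple in the reactant and double in the product. N8-N2 is drawn single on both sides. The ethyl and methyl groups stay where they are, and no hydrogen moves.

New in the product is a five-membered ring, with no formal charge left on any atom. C1 now bears its methyl group, C7 and a double bond to N2. C5 bears its ethyl group, C7 and a double bond to N8. C7 keeps its two hydrogens and sits between C1 and C5.

Counted from the reactant at its lowest located minimum: electronic energies, gas phase, geometries from B3LYP-D3(BJ)/def2-SVP throughout. Between M06-2X/def2-TZVP and ωB97M-V/def2-TZVP this step's barrier moves by -3.8 kcal/mol: from 18.3 kcal/mol to 14.5 kcal/mol. For that change the class's median is -4.1 kcal/mol over 99 steps computed alike; eight of ten lie between -5.1 kcal/mol and -3.7 kcal/mol; this step lies inside that span. Add the class's median to a barrier at M06-2X/def2-TZVP: in eight of ten or more of these steps the sum lay within 1.0 kcal/mol of the barrier at ωB97M-V/def2-TZVP; on a next step of the class allow for as much. For this step too the sum came within the allowance: 14.2 kcal/mol, 0.3 kcal/mol from its barrier at ωB97M-V/def2-TZVP; taken as it is, the barrier at M06-2X/def2-TZVP misses that at ωB97M-V/def2-TZVP by 3.8 kcal/mol; this step is itself among the 99 steps counted.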